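One bond has to form and three have to break in `O=[c:3]1[o:9][n:8][c:2](-[c:1]2c(F)c(F)c(F)c(F)c2F)[o:5]1>>O=[C:3]=[O:9].Fc1c(F)c(F)[c:1]([N:8]=[C:2]=[O:5])c(F)c1F`: C1-N8 forms, while C1-C2, N8-O9 and C3-O5 break. The left side is a five-membered ring that runs from C3 through O9, N8, C2 and O5 back to C3. C3 carries an exocyclic carbonyl oxygen, C2 carries the pentafluorophenyl group through its ring carbon C1, and N8 is joined to O9 by a single bond and to C2 by a double bond. The ring holds two oxygen atoms, O5 and O9, and each of them is bonded to C3. Cutting N8-O9 and C3-O5 divides the ring into two fragments, one made of C3 and O9 with the carbonyl oxygen, the other made of N8, C2 and O5 with the aryl group still on C2. The fragment with C3 needs no further bond: O9-C3 rises to a double bond, which gives carbon dioxide, `O=C=O`. The fragment with N8 still has to be rearranged. On that fragment, C1-C2 breaks and C1-N8 forms, so the aryl group passes from C2 to N8, and C2-O5 rises to a double bond. N8 then stands between C1 and C2, and C2 stands between N8 and O5, which is the isocyanate group of `O=C=Nc1c(F)c(F)c(F)c(F)c1F`. The six-membered carbon ring with its five fluorine atoms is drawn the same on both sides. All of this belongs to one reaction step, and the question that remains is how high its barrier stands.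

No structure was relaxed in a solvent: each number there rests on single points at the gas-phase geometries and is set against the gas phase; energies are electronic, at B3LYP-D3(BJ)/def2-SVP, the barrier counted from the minimum at the reactant end of the path; 0.5 kcal/mol or less counts as about the same. The calculation gives the step a barrier of 37.5 kcal/mol in the gas phase. The conductor-like model raises the barrier by 1.4 kcal/mol in acetonitrile and raises it by 0.8 kcal/mol in toluene. SMD raises the barrier by 1.6 kcal/mol in acetonitrile and raises it by 0.8 kcal/mol in toluene. For each solvent the two continuum models, the conductor-like one and SMD, give barriers within 0.5 kcal/mol of each other. By charge is meant the IAO charge. The labelled atoms are, as drawn, C1 of the pentafluorophenyl group and the ring atoms C2, C3, N8, O5 and O9; at them C1-N8 forms, C1-C2, N8-O9 and C3-O5 break, and C2-O5 and O9-C3 each rise to a double bond. At the transition state the labelled atoms bear 0.38 e more charge, signs aside, than at the reactant end of the path. In every 100 steps computed alike whose labelled atoms bear over 0.10 e more charge, signs aside, at the transition state, acetonitrile in the conductor-like model lowers the barrier in 64, raises it in 16 and leaves it about the same in 20: this step belongs to the 16 with the higher barrier; in SMD acetonitrile raises this step's barrier.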